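`FC(F)(F)[C@H:2]1[CH2:5][C@H:4]2[CH:7]=[CH:1][C@@H:11]1[CH:9]=[CH:6]2>>FC(F)(F)[CH:2]=[CH2:5].[cH:4]1[cH:7][cH:1][cH:11][cH:9][cH:6]1`

`O=C(C(F)(F)F)[C@@H:2]1[CH2:5][C@@H:4]2[CH:7]=[CH:1][C@H:11]1[CH:9]=[CH:6]2>>O=C(C(F)(F)F)[CH:2]=[CH2:5].[cH:4]1[cH:7][cH:1][cH:11][cH:9][cH:6]1`

As drawn, from left to right, either reaction is a retro-Diels-Alder loss of an alkene from a bicyclooctadiene to an arene.

One thing differs between the two structures: the group on C2. In the trifluoromethyl member, C2 carries a carbon bearing three fluorines. In the trifluoroacetyl member, C2 carries a carbonyl carbon, and the other substituent on that carbonyl carbon is a trifluoromethyl group. The rest of the skeleton is shared. C4 and C11 are the bridgeheads, and three two-carbon bridges join them: C7-C1 and C9-C6, each drawn as a double bond, and the saturated bridge C5-C2, where C5 is a methylene and C2 holds one hydrogen plus the group. In both members two bonds break, C4-C5 and C11-C2, and these are the two bonds that tie the saturated bridge to the bridgeheads. C2-C5 rises to a double bond. The changed group sits directly on a reacting atom: C2 loses its bond to C11 and keeps the group. C4, C7, C1, C11, C9 and C6 already form a six-membered ring in the reactant, and that ring leaves as benzene in both members. The second product is an alkene made of C2 and C5, with C5 as its methylene end and the group still on C2.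

The geometries come from B3LYP-D3(BJ)/def2-SVP for both levels; for either member a barrier is the height above the reactant at its lowest located minimum; all barriers here are electronic energies in the gas phase; a gap is called only where it is larger than 1.0 kcal/mol.

The trifluoromethyl member's barrier stands at 32.1 kcal/mol and the trifluoroacetyl member's at 23.4 kcal/mol at M06-2X/def2-TZVP, a gap of 8.7 kcal/mol with the trifluoroacetyl member as the lower.

At ωB97M-V/def2-TZVP the barrier is 35.1 kcal/mol for the trifluoromethyl member and 26.8 kcal/mol for the trifluoroacetyl member, a gap of 8.3 kcal/mol with the trifluoroacetyl member as the lower.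

The barriers move by +3.0 kcal/mol for the trifluoromethyl member and by +3.4 kcal/mol for the trifluoroacetyl member between M06-2X/def2-TZVP and ωB97M-V/def2-TZVP; with its sign, as the trifluoroacetyl member's barrier less the trifluoromethyl member's, the gap reads -8.7 kcal/mol and then -8.3 kcal/mol: a move of 0.4 kcal/mol.

Taking the counted pairs of the class together, 86 pairs of 83 reactions, a gap moves by 0.1 kcal/mol in the median where a barrier moves by 3.2 kcal/mol (sizes alone), and by 0.3 kcal/mol or less in eight pairs of ten; counted over the 38 pairs whose gap is called at M06-2X/def2-TZVP: the same order at ωB97M-V/def2-TZVP in 35, the other order in none, too close to call in 3; the count holds this pair too.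

For a further pair of this class, the gap at ωB97M-V/def2-TZVP is usually found within 0.3 kcal/mol of the gap at M06-2X/def2-TZVP; the barriers themselves move at least twice as far: 3.2 kcal/mol in the median against 0.1 kcal/mol; none of these numbers says how accurate either level is.

For this pair the gap's move is 0.4 kcal/mol: beyond the 0.3 kcal/mol of eight in ten; and the order stands: the lower barrier is the trifluoroacetyl member's at M06-2X/def2-TZVP and at ωB97M-V/def2-TZVP.

How often such an estimate holds was counted on some computed cases of the class; for further cases it may hold less often.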